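Two bonds have to be made in `CC(C)(C)[C:3]#[N+:4][S-:1].CS[CH:7]=[CH2:2]>>CS[C@@H:7]1[S:1][N:4]=[C:3](C(C)(C)C)[CH2:2]1`: C3-C2 and S1-C7. Nothing has to break outright, yet two bonds change their order in the same step. C3-N4 drops from the triple bond as drawn to a double bond. C2-C7 drops to a single bond.

What does each partner bring to these changes? The left-hand partner is a nitrile sulfide, a chain of three heavy atoms: C3, N4 and S1. C3 carries a tert-butyl group, N4 bears a formal positive charge and S1 bears a formal negative charge. The right-hand partner is methyl vinyl sulfide. Its carbon C2 is the methylene end of the vinyl group, and its carbon C7 bears the methylthio group.

Which end of the chain meets which end of the vinyl group? As drawn, the carbon end C3 meets the methylene end C2, and the sulfur end S1 meets C7. The two sulfur atoms of the product therefore stand on the same carbon, C7, which also carries one hydrogen and C2.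

What does the product look like? Its ring runs from S1 to N4, C3, C2 and C7 and back to S1, five atoms in all. The sulfur-nitrogen bond is single on both sides of the equation. The one double bond of the ring joins C3 to N4, and C3 keeps its tert-butyl group. The formal charges of the left-hand partner are gone from the product. No hydrogen moves: C2 keeps two and C7 keeps one. C7 is a stereocentre, and the product is drawn as one enantiomer.

How high is the saddle point on the way to this ring?

Energies are electronic, at B3LYP-D3(BJ)/def2-SVP; the barrier is counted from the complex of the two partners; each number in a solvent rests on single points at the gas-phase geometries and is set against the gas phase; 0.5 kcal/mol or less counts as about the same. The calculation gives the step a barrier of 12.4 kcal/mol in the gas phase.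

The conductor-like model leaves the barrier unchanged to the tenth of a kcal/mol in acetonitrile and leaves it unchanged to the tenth of a kcal/mol in toluene: both count as about the same as in the gas phase. SMD lowers the barrier by 0.4 kcal/mol in acetonitrile and lowers it by 0.3 kcal/mol in toluene: both count as about the same as in the gas phase. For each solvent the two continuum models, the conductor-like one and SMD, give barriers within 0.5 kcal/mol of each other.

Charges are IAO charges. The labelled atoms are C3, N4 and S1 of the nitrile sulfide and C2 and C7 of the vinyl group; at them C3-C2 and S1-C7 form, C3-N4 drops to a double bond and C2-C7 drops to a single bond. Signs aside, the labelled atoms bear about as much charge at the transition state as at the reactant end of the path. In every 100 steps computed alike whose labelled atoms bear about as much charge, signs aside, at the transition state, acetonitrile in the conductor-like model lowers the barrier in 48, raises it in 17 and leaves it about the same in 35: this step belongs to the 35 with about the same barrier; in SMD acetonitrile leaves this step's barrier about the same.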